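Bonds to make and break, read straight off the drawn reaction: `C[C:7](=O)[O:5]/[C:3](C)=[CH:8]\[C:9](CC#N)=[O:2]>>C[C:7](=O)[O:2]/[C:9](CC#N)=[CH:8]\[C:3](C)=[O:5]`. As drawn, from left to right, this step is a 1,5-shift of an acyl group between the two oxygens of an enol ester of a 1,3-dicarbonyl compound.

O2-C7 is the new bond, and O5-C7 is the one that is lost. That is one bond forming and one breaking, and both sit on the same carbon, C7. C7 is the acyl carbon. On both sides of the arrow it carries a methyl group and a doubly bonded oxygen, and only its third partner changes: O5 on the left, O2 on the right. The acetyl group is the thing that moves, and no hydrogen moves with it.

Now the reactant, atom by atom. O5 is the ester oxygen, joining C7 to C3. C3 is an enol carbon: it bears a methyl group and is doubly bonded to C8. C8 bears one hydrogen and links C3 to C9. C9 is a ketone carbon, with O2 as its doubly bonded oxygen, and it bears a cyanomethyl group, a methylene carrying the cyano group. The acetyl group therefore travels across a chain of five atoms: O5, C3, C8, C9, O2.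

The bonds inside that chain are redrawn. C9-C8 rises to a double bond, and C3-O5 rises to a double bond. O2-C9 drops to a single bond, and C8-C3 drops to a single bond.

The product is again an enol ester, with the roles of the two ends swapped. O2 is now the ester oxygen, and C9 is the enol carbon, still bearing the cyanomethyl group and now doubly bonded to C8. C8 still bears its one hydrogen. C3 is now the ketone carbon, still bearing its methyl group, with O5 as its doubly bonded oxygen. So the two structures differ in one respect: the acetyl group sits at the end with the methyl group on the left, and at the end with the cyanomethyl group on the right. The methylene and the cyano group are drawn unchanged on both sides.

How far have O2-C7 and O5-C7 come at the saddle point, and where does that put this step in its class?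

Counted from the minimum at the reactant end of the path, the energies are electronic, at B3LYP-D3(BJ)/def2-SVP in the gas phase; how far a bond has come is measured by the share made of its change in Wiberg bond order from end to end of the path. This step's barrier is 13.0 kcal/mol and its reaction energy +1.3 kcal/mol. At the saddle point O2-C7 measures 1.76 Å (bond order 0.45) and O5-C7 measures 1.78 Å (bond order 0.44). On the mean the two forming and breaking bonds have come 51% of their way at the saddle point; the 73 steps of its class computed alike show a median of 50%, eight of ten between 49% and 51%: this step lies at the upper edge of that span. Halved at the median of their reaction energies, +0.3 kcal/mol, these steps show a median of 50% at the saddle points of the half with the lower reaction energies and of 51% in the other half: in this class the two halves do not part clearly; this step is of the half with the higher reaction energies. Beside two other classes computed alike, from the most downhill on, each with its median reaction energy and the median of how far the bonds have come at its saddle points: a 1,3-dipolar cycloaddition of a nitrile ylide to an alkyne, 46 steps: -91.5 kcal/mol, 16%; a six-electron ring closure of a dienylketene to a cyclohexa-2,4-dienone, 94 steps: -28.2 kcal/mol, 28%; this step's class, 73 steps: +0.3 kcal/mol, 50%.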